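How far along its path does the saddle point of the step `CN(C)C(=O)[C@H]1C[C@H:9]2[CH:5]=[N:7][C@@H:8]1[N:4]=[N:3]2>>CN(C)C(=O)[C@H]1C[CH:9]=[CH:5][N:7]=[CH:8]1.[N:3]#[N:4]` lie, and where does that place the step among the others of its class?

At the reactant end of the path, where no bond has yet started to change, the molecule is the bicycle `CN(C)C(=O)[C@H]1C[C@H:9]2[CH:5]=[N:7][C@@H:8]1[N:4]=[N:3]2`. Its two bridgehead carbons are C9 and C8, each carrying one hydrogen, and three bridges of two atoms each run between them. One bridge is the nitrogen pair N3 and N4, joined by a double bond, with N3 attached to C9 and N4 attached to C8. The second bridge is C5 and N7, also joined by a double bond, with C5 attached to C9 and N7 attached to C8. The third bridge is a saturated pair of carbons: a methylene group on C9 and, on C8, a carbon that carries one hydrogen and the dimethylamide group.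

The step drawn here, read from left to right, is a retro-Diels-Alder loss of dinitrogen from the bicyclic adduct of an azine and an alkene.

Read from the drawing, the step takes the nitrogen bridge out of the bicycle. C9-N3 breaks and N4-C8 breaks, so two bonds break. N3 and N4 leave as `[N:3]#[N:4]`, and N3-N4 rises to the triple bond of that molecule. The atoms left behind form one ring, `CN(C)C(=O)[C@H]1C[CH:9]=[CH:5][N:7]=[CH:8]1`, a six-membered ring of five carbons and one nitrogen. Going round it from the carbon with the dimethylamide group, the ring passes through the methylene group, C9, C5, N7 and C8, and then closes. In this ring C9-C5 rises to a double bond, C8-N7 rises to a double bond, and N7-C5 drops to a single bond.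

At the reacting atoms themselves the substitution is plain. C9 carries a hydrogen and has the methylene group as its neighbour. C5 carries a hydrogen, and N7 carries no substituent. C8 carries a hydrogen, and its neighbour outside the reacting atoms is the carbon with the dimethylamide group, whose carbonyl carbon is attached there and whose nitrogen bears two methyl groups. That group therefore stands one atom away from C8, on neither end of a breaking bond, and it is drawn alike on both sides of the arrow.

A bond's progress is the share made of its change in Wiberg bond order from end to end of the path; the energies, electronic, in the gas phase, at B3LYP-D3(BJ)/def2-SVP, count from the minimum at the reactant end of the path.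

8.0 kcal/mol up to the saddle point, -30.9 kcal/mol from end to end of the path.

The saddle point has C9-N3 at 1.86 Å (bond order 0.56) and N4-C8 at 1.80 Å (bond order 0.58).

39%: so far, on the mean, the two breaking bonds have come at the saddle point; over 376 steps of the class, computed alike, the median is 39%, and the middle eight tenths run from 36% to 42%: this step lies inside that span.

These steps split at their median reaction energy, -35.3 kcal/mol: the more downhill half has its saddle points at a median of 38%, the other half at 39%: within a point of each other: in this class the two halves do not part; this step is of the less downhill half.

The 167 classes computed alike, cut in three by their median reaction energies: in the most downhill third (-107.9 kcal/mol to -35.0 kcal/mol) the classes' saddle points lie at a median of 26%, in the middle third at 39%, in the third at the uphill end (-7.8 kcal/mol to +38.4 kcal/mol) at 51%; this step's class, at -35.3 kcal/mol, is of the first third; for related steps textbooks know this direction, the more downhill the earlier the saddle point, as the Hammond postulate.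

In this step's class the bonds have come within 3 points of the class's median in eight of ten or more of the steps: so much to allow for on a next step of the class.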